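In `C[C:7]#[N+:5][CH2-:2].CCS[CH:6]=[CH2:8]>>CCS[C@H:6]1[C:7](C)=[N:5][CH2:2][CH2:8]1`, the bonds that have to be made are C7-C6 and C2-C8, and no bond breaks. The step drawn here, read from left to right, is a 1,3-dipolar cycloaddition of a nitrile ylide to an alkene.

What are the two molecules? The ylide `C[C:7]#[N+:5][CH2-:2]` has C7, N5 and C2 in a row. C7 carries a methyl group and is triple-bonded to N5, N5 bears the formal positive charge, and C2, bonded to N5, is a methylene carbon with the formal negative charge. The alkene `CCS[CH:6]=[CH2:8]` is ethyl vinyl sulfide: C6 carries one hydrogen and the sulfur with its ethyl group, and C8 is the terminal methylene carbon of the double bond.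

Which end meets which? C2, the methylene end of the ylide, bonds to C8, the methylene end of the alkene. C7, with its methyl group, bonds to C6, the carbon that holds the sulfur. The ylide thus adds across the alkene through its two outer atoms, and N5 takes part in neither new bond.

What becomes of the alkene's double bond? C6-C8 drops to a single bond.

What is new in the product? The product `CCS[C@@H:6]1[CH2:8][CH2:2][N:5]=[C:7]1C` holds a new five-membered ring of C6, C7, N5, C2 and C8. The carbon-nitrogen triple bond of the ylide stands there as a double bond between C7 and N5, and the formal charges on N5 and C2 are gone. C7 bears its methyl group, C6 bears the sulfur and one hydrogen and is the one stereocentre of the drawn structure, and C2 and C8 are methylene groups of the ring.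

Barriers from the complex of the two partners, in electronic energy, in the gas phase, on geometries optimised at B3LYP-D3(BJ)/def2-SVP. The two molecules first bind to a complex that lies 5.9 kcal/mol below them at B3LYP-D3(BJ)/def2-SVP; from the separated molecules the saddle point stands at 1.7 kcal/mol: the barriers here count from the complex, where the climb starts. One caution: in a basis of this size each partner borrows the other's basis functions once the two are close, which lowers the complex and the transition state by a few kcal/mol against the separated molecules (basis-set superposition).

This step's barrier reads 7.6 kcal/mol at B3LYP-D3(BJ)/def2-SVP and 8.1 kcal/mol at ωB97M-V/def2-TZVP, a move by +0.5 kcal/mol. The class's own record, 193 steps computed alike: a median move of +1.3 kcal/mol, eight of ten from +0.5 kcal/mol to +1.9 kcal/mol: this step lies at the lower edge of that span. A next step of this class computed alike: its barrier at B3LYP-D3(BJ)/def2-SVP plus the class's median, give or take 0.8 kcal/mol, is what to expect at ωB97M-V/def2-TZVP: it held in eight of ten or more of these steps. This step's own sum, 8.9 kcal/mol, misses its barrier at ωB97M-V/def2-TZVP by 0.8 kcal/mol: within the allowance; with nothing added the two barriers lie 0.5 kcal/mol apart; this step is one of the 193 steps counted.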